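`O=C(NCc1cccs1)[C@H]1N(c2ccc(Cl)c(Cl)c2)C[CH2:5][N:4]([C:2](=[O:1])[C@H:6](Cl)Br)[CH2:3]1`

A piperazine ring forms the core of this molecule: one ring nitrogen carries a dichlorophenyl ring, the other, N4, carries an acyl group, and the ring carbon beside C3 carries a carboxamide whose nitrogen leads through a methylene group to a thiophene ring. The structure is `O=C(NCc1cccs1)[C@H]1N(c2ccc(Cl)c(Cl)c2)C[CH2:5][N:4]([C:2](=[O:1])[C@H:6](Cl)Br)[CH2:3]1`. OrbMol v2 (a neural network potential) produced both geometries and energies. The moving part is C2-N4, the bond from the carbonyl carbon to the ring nitrogen, and C2 also holds O1 and C6, a carbon bearing chlorine, bromine and hydrogen. The motion is a turn around the bond from carbon to nitrogen of a tertiary amide.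

A blind forecast came first, made from the drawing, the kind of step and a note on the starting form, with no number in view. It traced the barrier mainly to the loss of donation from the nitrogen lone pair into the carbonyl, and it took the starting amide as nearly planar, with C5 on the oxygen side and C3 on the side of C6. Chlorine and bromine on C6 were judged to make C2 hungrier for donation and to raise the barrier a little, while the same bulky carbon was judged to crowd the neighbouring ring methylene and lower it a little, with the hydrogen on C6 pointing toward the ring to ease part of that crowding. The substituted ring carbon beside C3 was thought to add little, as it sat one bond further out, and the near equivalence of the two sides of the amide led the forecaster to place the end close to the start in energy. In the gas phase the polar planar form had nothing around it to stabilise it, which pointed to a lower barrier, and a possible contact between the side-chain amide hydrogen and O1 was assumed not to dominate. At the transition state the forecaster pictured N4 pyramidalising, its lone pair leaving the carbonyl and C2-N4 stretching.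

The calculation runs from the first minimum over the transition state to the second minimum, and the same bonds are present at every point of this path. Counting starts at the starting form, with gas-phase electronic energy. The path has a barrier of 13.9 kcal/mol. One starting conformer underlies the barrier. For the barrier the forecast came to 16.5 kcal/mol, 2.6 kcal/mol too high. The two minima differ by the orientation of the acyl group about C2-N4. The end minus the start comes to 0.3 kcal/mol, and the two count as level. C5 and C3 trade places: C5 is on the side of O1 in the first minimum, C3 in the second minimum.

The geometry begins with the bond itself. In the first minimum C2-N4 is 1.35 Å, at the transition state 1.42 Å, in the second minimum 1.35 Å. For the axis at the transition state the forecast stood at 1.44 Å, 0.02 Å too long. The bonds at N4 run to C2, C3 and C5. The angle sum at N4 goes from 359° in the first minimum to about 335° at the saddle and to 360° in the second minimum. Two torsion angles about C2-N4 follow the turn of the ring carbons. In the first minimum the dihedral angle O1-C2-N4-C3 is about 180°, at the transition state 53°, in the second minimum about 5°. The torsion angle O1-C2-N4-C5 reads -69° in the transition structure, against about 5° in the first minimum and about 175° in the second minimum. At the saddle point C5 and C3 straddle the carbonyl plane and lean toward O1. Only one of the two ways over the top was calculated. The acyl group keeps its two other bonds at C2 along the whole path. C2-O1 is 1.20 Å at the saddle point, against 1.22 Å in the first minimum and 1.21 Å in the second minimum. C2-C6 stands at 1.52 Å at the transition state, against 1.53 Å in the first minimum and 1.53 Å in the second minimum. The lengths, angles and energies in this account all come from the method named at the start. OrbMol v2 stands in for ωB97M-V in def2-TZVPD.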